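Question: how does the ring of `O=C1C=CC1(O)O` open, and what does the barrier of this step come to at each of three levels of theory?

Start from the structures as drawn. The reactant, with labels `O=[C:5]1[CH:3]=[CH:2][C:9]1(O)O`, is a ring of four carbon atoms. C5 is a carbonyl carbon and carries the ring's only oxygen double bond. C9, its neighbour, carries two hydroxyl groups. The other two ring atoms, C3 and C2, each bear one hydrogen and are joined by a double bond; C3 is attached to C5 and C2 to C9. The product, `O=[C:5]=[CH:3][CH:2]=[C:9](O)O`, is an open chain with the same atoms in the same sequence.

Comparing the two drawings gives the bond changes. C9-C5 breaks, and this is the only bond lost. C9-C2 rises to a double bond, so that C9 ends as an alkene carbon still holding both hydroxyl groups. C2-C3 drops to a single bond. C5-C3 rises to a double bond, which leaves C5 doubly bonded to its oxygen on one side and to C3 on the other. At the saddle point the reacting atoms form a ring of four atoms, C5, C3, C2 and C9.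

The saddle point and the minima on both sides of it were optimised at B3LYP-D3(BJ)/def2-SVP; every other level enters as a single point on those structures. Three things are open. What does the dispersion term do to the barrier? What does going to the other level with its own basis set do to it? How high is the barrier at each level?

The convention comes before any energy: what follows is electronic energy at B3LYP-D3(BJ)/def2-SVP in the gas phase wherever nothing else is named, with each barrier counted from the minimum at the reactant end of the path.

The shifts are taken before the barriers. For the dispersion term, at B3LYP-D3(BJ)/def2-SVP, in electronic energy, the D3(BJ) dispersion term moves the barrier, counted from the minimum at the reactant end of the path, by 0.2 kcal/mol, which counts as about the same. For the remaining level, in electronic energy in the gas phase, the change from B3LYP-D3(BJ)/def2-SVP to M06-2X/def2-TZVP//B3LYP-D3(BJ)/def2-SVP raises the barrier, counted from the minimum at the reactant end of the path, by 4.0 kcal/mol.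

Now the barriers themselves: keeping the structures of the saddle point and of the minima on both sides as B3LYP-D3(BJ)/def2-SVP gave them, the barrier in electronic energy above the minimum at the reactant end of the path in the gas phase is 28.1 kcal/mol at B3LYP-D3(BJ)/def2-SVP, 28.4 kcal/mol at B3LYP/def2-SVP and 32.2 kcal/mol at M06-2X/def2-TZVP.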